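`c1ccc(-c2cc[n:6][c:5]([N:7]=[N+:1]=[N-:9])c2)cc1`

One bond has to be made, N6-N9, and none has to be broken. That new bond joins the ring nitrogen N6 of the pyridine to the terminal nitrogen N9 of the azide group, and in the same step C5-N7 gains double-bond character. Written out with the reacting atoms labelled, the change is `c1ccc(-c2cc[n:6][c:5]([N:7]=[N+:1]=[N-:9])c2)cc1>>c1ccc(-c2cc[n:6]3[n:9][n:1][n:7][c:5]3c2)cc1`.

The starting material, `[N-:9]=[N+:1]=[N:7][c:5]1cc(-c2ccccc2)cc[n:6]1`, is a pyridine with two groups on it. The azide group sits on C5, the ring carbon directly bonded to N6, and its three nitrogens run in a chain from N7 on that carbon through the central N1 to N9 at the open end. As drawn, N1 carries a positive formal charge and N9 a negative one. Walk round the ring from N6 through C5: next comes a carbon bearing hydrogen, then the carbon bearing the phenyl group, then two further carbons bearing hydrogen, which lead back to N6. The phenyl group therefore sits on neither reacting atom, nor on a ring atom bonded to one.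

Nothing leaves and nothing comes in: the product, `c1ccc(-c2cc[n:6]3[n:9][n:1][n:7][c:5]3c2)cc1`, is built from the same atoms as the starting material. The open chain of the azide has become part of a ring. The new ring has five atoms, four nitrogens and one carbon, and it is fused to the six-membered ring of the pyridine. N6 and C5 belong to both rings, and N9, N1 and N7 form the stretch of the new ring between them. The phenyl group stays on the same carbon of the six-membered ring. As drawn, the product carries no formal charges.

A card of this reaction's class is counted over 57 reactions that we have computed ourselves, each with a path that joins its two ends; each is, as drawn, an azide-tetrazole ring closure; all of them start from a 2-azidopyridine with a group at position 4. Energies are electronic energies at ωB97M-V/def2-TZVP//B3LYP-D3(BJ)/def2-SVP in the gas phase; a barrier counts from the minimum at the reactant end of the path. On the card the middle eight tenths of the barriers run from 19.7 kcal/mol to 20.4 kcal/mol, around a median of 20.1 kcal/mol. As an estimate for a member left out, the median of the others has a mean absolute error of 0.2 kcal/mol; for 100% of the members it lies within two kcal/mol. For this reaction the estimate, the median of the other members, is 20.1 kcal/mol. Calculated, the barrier is 20.1 kcal/mol. This barrier lies inside the span in which eight of ten of the card's barriers lie. The estimate came out exactly right, to the tenth; the card's mean error is 0.2 kcal/mol. At the saddle point, N6-N9 measures 1.97 Å to 1.99 Å in eight of ten of the card's reactions, 1.98 Å by the card's estimate and 1.98 Å in the calculation. The saddle point is early, judged by how far the bond changes have come.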